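Seeing `c12c(nc(N)n[c:3]1[O-:2])n(c(Br)n2)[C@H]1CCCc2c1cc(OC)cc2.[CH3:1][Br:6]>>c12cc(OC)ccc1CCC[C@@H]2n1c2c(nc1Br)[c:3]([O:2][CH3:1])nc(n2)N.[Br-:6]`, the forecaster pictured O2 attacking C1 from the side opposite Br6 and driving out bromide. The step is a displacement of halide from an alkyl halide by an aryloxide. Read the drawing with me before we go on. O2 is bonded to C3 and carries the formal negative charge, and C1 carries three hydrogens and Br6. Two bonds are at stake: O2-C1 forms and C1-Br6 breaks. In the product, C1 is bonded to O2, and bromide stands alone.

What kind of attacker would you see in O2? The forecaster judged it a weak one. It reasoned that the negative charge would spread into the ring nitrogens. It also reasoned that the ring bromine and the electron-poor core would stabilise that charge further. The forecaster expected O2 to have to gather charge again to reach the transition state. It also expected the anion and the bromomethane to be bound to each other, with part of that binding to be given up. So how high should the barrier be? The forecaster expected one above that of a hard localized anion. And how should the transition state look? The forecaster reasoned that a stabilised anion should give only a moderately exothermic reaction. It concluded that the transition state should be fairly central. It expected the carbon-bromine bond to be stretched from its normal length and the carbon-oxygen bond to remain beyond its final length.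

Now to the calculation. Both geometries and energies were obtained with a neural network potential named OrbMol v2. Counting starts at the partners' complex, in gas-phase free energy (Grimme's treatment of low modes, at 298 K and 1 atm), unless said otherwise.

How high is the climb? The pair faces a barrier of 15.4 kcal/mol. The blind forecast of 14.0 kcal/mol for the barrier proved 1.4 kcal/mol too low. The path started from one initial conformer.

Next, the bonds themselves. Wiberg bond orders and charges come from GFN2-xTB. Take three bonds: a bond order of 0.33 for O2-C1 at the saddle point, a bond order of 0.57 for C1-Br6 and a bond order of 1.44 for C3-O2. Which way has the charge moved? The substrate has given up charge at the transition state, and the bromomethane has taken up charge at the saddle point.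

How far has the carbon-bromine bond stretched? The calculation sets a C1-Br6 distance of 1.96 Å at the start of the path beside a C1-Br6 distance of 2.39 Å at the transition state. The forecast of 2.32 Å for C1-Br6 proved 0.07 Å too short.

And the attacking oxygen? The optimised structures pair an O2-C1 distance of 1.46 Å in the path's last minimum with O2-C1 of length 2.01 Å in the transition structure. The forecast of 2.00 Å for O2-C1 came out 0.01 Å too short. The potential imitates ωB97M-V with def2-TZVPD.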